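Reading `CC[C:4]#[N+:2][CH2-:5].Clc1cccc([C:3]#[N:1])c1>>CC[C:4]1=[N:2][CH2:5][N:1]=[C:3]1c1cccc(Cl)c1`, I look at what sits on the reacting atoms: an ethyl group on C4 at one end of the ylide, two hydrogens on C5 at the other, and a meta-chlorophenyl ring on C3 of the cyano group. The step drawn here, read from left to right, is a 1,3-dipolar cycloaddition of a nitrile ylide to a cyano group.

The left side holds two separate molecules. One is the ylide, where C4 is triple-bonded to N2, N2 carries a formal positive charge and C5 a formal negative charge. The other is the aryl nitrile, with its triple bond between C3 and N1. N1 is the open end of that group, carrying no substituent. The right side holds one molecule, a five-membered ring with no formal charges. Two bonds are new on that side. C4-C3 forms between the carbon bearing the ethyl group and the carbon bearing the aryl ring. C5-N1 forms between the methylene end of the ylide and the open nitrogen of the cyano group. No bond breaks as drawn. C3-N1 drops to a double bond, and the ylide's triple bond between C4 and N2 appears as a double bond in the ring. C5 stands in the product as a saturated ring carbon between two nitrogens.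

Both reaction energies are differences between the separate, relaxed molecules of the two sides, product side less reactant side; everything here is at B3LYP-D3(BJ)/def2-SVP in the gas phase, the geometries and harmonic frequencies too; throughout this class two molecules become one; free energies are for ideal gases at 298.15 K, each species at 1 atm. In electronic energy the reaction energy is -63.3 kcal/mol, in free energy -44.2 kcal/mol: this step's correction comes to +19.1 kcal/mol. Two molecules end as one, so free motion has turned into vibration: the entropy term alone comes to +15.2 kcal/mol; beside the entropy term stands +3.9 kcal/mol of zero-point energy and thermal enthalpy. Across all classes, over 22,021 computed steps in which two molecules become one (none larger than 28 non-hydrogen atoms), the correction has a median of +18.1 kcal/mol, and four in five lie between +16.1 kcal/mol and +19.7 kcal/mol; without a class to go by, the estimate is the electronic reaction energy plus 18.1 kcal/mol, give or take 2.0 kcal/mol. That margin comes from the classes counted, most of them cycloadditions, and does not hold for every class: many steps that join two molecules add only about 15 kcal/mol. Among 39 counted steps of this class the median correction is +18.8 kcal/mol; +18.3 kcal/mol to +19.8 kcal/mol holds four in five; this step's own correction lies inside that range. Knowing the class sharpens the estimate: add 18.8 kcal/mol to the electronic reaction energy of a further step to reach the one in free energy, margin 1.0 kcal/mol, that range's farthest reach from its median; such a margin covers the correction alone and says nothing of how accurate either reaction energy is. The coarser rule, worked on this step, gives -45.2 kcal/mol where the calculation has -44.2 kcal/mol: 1.0 kcal/mol apart, inside the coarser rule's margin of 2.0 kcal/mol. The class's rule, worked likewise: -63.3 kcal/mol plus 18.8 kcal/mol gives -44.5 kcal/mol, 0.3 kcal/mol from the computed -44.2 kcal/mol, inside the class's margin of 1.0 kcal/mol; the nearer estimate is the class's.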